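`[CH:6]#[N+:9][CH2-:8].C[C:1]#[C:2]c1cccc(C(F)(F)F)c1`

Two bonds have to be made: C6-C1 and C8-C2. The drawing marks no bond that breaks outright. I write the step out in full: `[CH:6]#[N+:9][CH2-:8].C[C:1]#[C:2]c1cccc(C(F)(F)F)c1>>C[C:1]1=[C:2](c2cccc(C(F)(F)F)c2)[CH2:8][N:9]=[CH:6]1`.

I take the partners one at a time. In `[CH:6]#[N+:9][CH2-:8]`, C6 is a carbon with one hydrogen, joined to N9 by a triple bond. N9 carries the formal plus charge. C8 is the methylene end, and it carries the formal minus charge. So this partner has three heavy atoms in a row, C6, N9 and C8, and its two carbons are the ends that have to bond. In `C[C:1]#[C:2]c1cccc(C(F)(F)F)c1`, the triple bond is C1-C2. C1 carries the methyl group. C2 carries the aryl ring, and that ring has the trifluoromethyl group in the meta position.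

I match the ends now. C6 goes to C1. C8 goes to C2. That pairing is the one the labels demand, and I commit to it. The product is `C[C:1]1=[C:2](c2cccc(C(F)(F)F)c2)[CH2:8][N:9]=[CH:6]1`. I count the new ring in the product: five atoms. The ring reads C1, C2, C8, N9, C6 and back to C1. N9 sits between C6 and C8. In that product C1-C2 is a double bond, where the alkyne had a triple bond, and C6-N9 has likewise gone from a triple bond to a double bond. The methyl group stays on C1 and the aryl ring stays on C2.

The step drawn here, read from left to right, is a 1,3-dipolar cycloaddition of a nitrile ylide to an alkyne.

What is open now is the path between the two ends. I fix my terms. The level is B3LYP-D3(BJ)/def2-SVP in the gas phase and the energies are given in electronic energy, unless something else is named; a barrier is counted from the complex of the two partners. Also, by bond order is meant the Wiberg bond order in the IAO basis.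

Now I walk the path from the reactant end. I watch the pairs C6 with C1 and C8 with C2. 25% into the stretch of the path in which the bonds change, the electronic energy at B3LYP-D3(BJ)/def2-SVP in the gas phase stands at 13.1 kcal/mol above the complex of the two partners; C6-C1 is 2.34 Å long (bond order 0.24), C8-C2 is 2.55 Å long (0.17).

Where does the transition state lie? The transition state lies at 27% of the stretch of the path in which the bonds change.

How high is the barrier? The calculation gives a 13.1 kcal/mol barrier in electronic energy above the complex of the two partners at B3LYP-D3(BJ)/def2-SVP in the gas phase. Beside it stands a 13.9 kcal/mol barrier in electronic energy above the complex of the two partners at ωB97M-V/def2-TZVP//B3LYP-D3(BJ)/def2-SVP in the gas phase.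

How far have the forming bonds C6-C1 and C8-C2 come at the transition state? The two forming bonds have made 20% of their change in bond order at the transition state, on average: by that measure (under 40% early, over 60% late) it is early; where it lies on the way, in per cent of the stretch, is another measure.

The path runs in one stage.

I stay with C6, C1, C8 and C2 and move on along the path. 77% into the stretch of the path in which the bonds change, the electronic energy at B3LYP-D3(BJ)/def2-SVP in the gas phase stands at 34.8 kcal/mol below the complex of the two partners; C6-C1 is 1.69 Å long (bond order 0.92), C8-C2 is 1.98 Å long (0.77).

At 77% of that stretch the path is not yet at its end: the energy there lies 49.1 kcal/mol above the minimum at the product end of the path. The step as a whole carries a reaction energy in electronic energy between the minima at the two ends of the path at B3LYP-D3(BJ)/def2-SVP in the gas phase that comes to -83.9 kcal/mol.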